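`N=[C:8](N)[NH2:4].C/[CH:5]=[CH:7]\N`

Look at the ring of four atoms in which the bonds change at the saddle point: C8, N4, C7 and C5. Where do these atoms come from? C8 and N4 belong to `N=[C:8](N)[NH2:4]`, where N4 is an amino nitrogen bonded to the central carbon C8. C5 and C7 are the two alkene carbons of `C/[CH:5]=[CH:7]\N`; C5 carries the methyl group and C7 carries an amino group.

What has to happen to reach `[H]/N=[C:8](/N)[CH:5](C)[CH:7](N)[NH2:4]`? Read it off the drawn structures. C5-C8 forms and C7-N4 forms, while C8-N4 breaks, and C7-C5 drops to a single bond. The amino group N4 thus ends on C7, and C8 ends on C5, all in the same step.

You now want a height for this saddle point, and you need a convention to state it in. Here it is: unless something else is named, an energy here is an electronic energy at B3LYP-D3(BJ)/def2-SVP in the gas phase, and a barrier is counted from the separated molecules. The saddle point and the minima on both sides were optimised at that level, and every other level is a single point on those structures.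

How high is the barrier at the geometry's own level? The calculation finds a barrier of 49.1 kcal/mol in electronic energy above the separated molecules at B3LYP-D3(BJ)/def2-SVP in the gas phase. What does the second level give on the same structures? You get a barrier of 56.9 kcal/mol in electronic energy above the separated molecules at B3LYP/def2-SVP//B3LYP-D3(BJ)/def2-SVP in the gas phase. And the third level? Its answer is a barrier of 54.7 kcal/mol in electronic energy above the separated molecules at M06-2X/def2-TZVP//B3LYP-D3(BJ)/def2-SVP in the gas phase.

How do these numbers stand against the geometry's own level? Take the levels in the same order. For the second one, in electronic energy in the gas phase, the change from B3LYP-D3(BJ)/def2-SVP to B3LYP/def2-SVP//B3LYP-D3(BJ)/def2-SVP raises the barrier, counted from the separated molecules, by 7.8 kcal/mol. For the third one, in electronic energy in the gas phase, the change from B3LYP-D3(BJ)/def2-SVP to M06-2X/def2-TZVP//B3LYP-D3(BJ)/def2-SVP raises the barrier, counted from the separated molecules, by 5.6 kcal/mol.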